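Question: for the rearrangement `CN[CH:4]([OH:2])[CH:5]=[O:3]>>CN[C:4](=[O:2])[CH2:5][OH:3]`, how high is the barrier at each of three levels of theory, and how does each of the other two differ from the level of the geometry?

At the saddle point the reacting atoms form a ring of six: C4, H4, C5, O3, H2 and O2. The reactant `CN[CH:4]([OH:2])[CH:5]=[O:3]` carries on C4 a hydrogen, H4, and a hydroxyl group, O2 with H2; next to C4 stands the aldehyde carbon C5 with its oxygen O3. The product `CN[C:4](=[O:2])[CH2:5][OH:3]` has the former H4 on C5 and the former H2 on O3. Reading the two structures against each other gives the bonds that change. C4-H4 breaks and C5-H4 forms, which moves one hydrogen from carbon to the neighbouring carbon. O2-H2 breaks and O3-H2 forms, which moves the other hydrogen from oxygen to oxygen. C4-O2 rises to a double bond, and C5-O3 drops to a single bond. The methylamino group on C4 keeps all its bonds, and what was an aldehyde with a hydroxyl neighbour ends as an amide with a hydroxymethyl group.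

Two hydrogens change places in this ring, so the open questions are these. How high does the saddle point lie above the reactant minimum? What does each of the other levels give for the same structures? What energy separates the two ends of the path?

A convention comes before any energy: the level is B3LYP-D3(BJ)/def2-SVP in the gas phase and the energies are given in electronic energy, unless something else is named; a barrier is counted from the minimum at the reactant end of the path. For the height of the saddle point, the barrier in electronic energy above the minimum at the reactant end of the path in the gas phase, always with the saddle point and the minima on both sides as optimised at B3LYP-D3(BJ)/def2-SVP, comes to 32.0 kcal/mol at B3LYP-D3(BJ)/def2-SVP, 36.2 kcal/mol at M06-2X/def2-TZVP and 35.8 kcal/mol at ωB97M-V/def2-TZVP.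

The two minima come next. The geometry's own level yields a -19.9 kcal/mol reaction energy in electronic energy between the minima at the two ends of the path at B3LYP-D3(BJ)/def2-SVP in the gas phase. A single point on these structures yields a -18.9 kcal/mol reaction energy in electronic energy between the minima at the two ends of the path at M06-2X/def2-TZVP//B3LYP-D3(BJ)/def2-SVP in the gas phase. The remaining level returns a -18.4 kcal/mol reaction energy in electronic energy between the minima at the two ends of the path at ωB97M-V/def2-TZVP//B3LYP-D3(BJ)/def2-SVP in the gas phase.

Now the shifts of the barrier, in the same order of levels. Set against B3LYP-D3(BJ)/def2-SVP, M06-2X/def2-TZVP//B3LYP-D3(BJ)/def2-SVP raises the barrier, counted from the minimum at the reactant end of the path, by 4.1 kcal/mol, both in electronic energy in the gas phase. Set against B3LYP-D3(BJ)/def2-SVP, ωB97M-V/def2-TZVP//B3LYP-D3(BJ)/def2-SVP raises the barrier, counted from the minimum at the reactant end of the path, by 3.8 kcal/mol, both in electronic energy in the gas phase.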